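How high is the barrier of this ring closure, when I keep meeting several numbers for one saddle point?

Let us begin with the drawing. In `C[CH:1]=[C:4]=O`, C1 carries a methyl group and a hydrogen and is doubly bonded to C4, which carries the ketene oxygen. In `CC(C)[CH:2]=[O:5]`, C2 carries an isopropyl group and a hydrogen and is doubly bonded to O5. C1-C2 forms, C4-O5 forms, C1-C4 drops to a single bond and C2-O5 drops to a single bond. The product `CC(C)[C@@H]1OC(=O)[C@@H]1C` has a four-membered ring.

From these structures the forecaster expected a hard step. It reasoned that no Lewis acid would polarise the carbonyl. The forecaster argued that the isopropyl group should make C2 less electrophilic and stand in the way of the ketene. It reasoned that even the unsubstituted partners should face a demanding process, and that the two substituents should add to it. For the reaction energy, the forecaster reasoned that two pi bonds would be traded for two sigma bonds. It expected the weak cumulated double bond to make this exchange pay even after the cost of the ring, and it expected the neighbouring substituents to trim the gain.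

Now to the energies: unless something else is named, an energy here is an electronic energy at ωB97M-V/def2-TZVP on geometries from B3LYP-D3(BJ)/def2-SVP in the gas phase, and a barrier is counted from the separated molecules. The calculation finds a barrier of 23.1 kcal/mol in electronic energy above the separated molecules at ωB97M-V/def2-TZVP//B3LYP-D3(BJ)/def2-SVP in the gas phase. Concerning that climb, the blind forecast of 33.0 kcal/mol for the barrier in electronic energy above the separated molecules at ωB97M-V/def2-TZVP//B3LYP-D3(BJ)/def2-SVP in the gas phase was 9.9 kcal/mol too high. Beyond the saddle point stands a reaction energy in electronic energy between the separate, relaxed molecules of the two sides at ωB97M-V/def2-TZVP//B3LYP-D3(BJ)/def2-SVP in the gas phase that comes to -34.1 kcal/mol. The blind forecast of -26.0 kcal/mol for the reaction energy in electronic energy between the separate, relaxed molecules of the two sides at ωB97M-V/def2-TZVP//B3LYP-D3(BJ)/def2-SVP in the gas phase was 8.1 kcal/mol too high.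

So one saddle point has one electronic energy, and we can now walk through the other kinds of energy, still starting from the separated partners. Zero-point energy is the vibrational energy that a molecule keeps even in its lowest state. With it included, there is a barrier of 24.7 kcal/mol in electronic energy with zero-point energy above the separated molecules at ωB97M-V/def2-TZVP//B3LYP-D3(BJ)/def2-SVP in the gas phase. Enthalpy comes next, with a barrier of 23.9 kcal/mol in enthalpy above the separated molecules at ωB97M-V/def2-TZVP//B3LYP-D3(BJ)/def2-SVP in the gas phase. The free energy shows a barrier of 37.2 kcal/mol in free energy (harmonic, 1 atm) above the separated molecules at ωB97M-V/def2-TZVP//B3LYP-D3(BJ)/def2-SVP in the gas phase. Treating the low modes differently yields a barrier of 37.6 kcal/mol in free energy (low modes after Grimme, 1 atm) above the separated molecules at ωB97M-V/def2-TZVP//B3LYP-D3(BJ)/def2-SVP in the gas phase. The other standard state brings a barrier of 35.3 kcal/mol in free energy (harmonic, 1 M) above the separated molecules at ωB97M-V/def2-TZVP//B3LYP-D3(BJ)/def2-SVP in the gas phase, and with the low modes treated as before, a barrier of 35.7 kcal/mol in free energy (low modes after Grimme, 1 M) above the separated molecules at ωB97M-V/def2-TZVP//B3LYP-D3(BJ)/def2-SVP in the gas phase.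

The count has a second starting point as well. That choice brings a barrier of 26.3 kcal/mol in electronic energy above the complex of the two partners at ωB97M-V/def2-TZVP//B3LYP-D3(BJ)/def2-SVP in the gas phase. Beside it stands a barrier of 29.4 kcal/mol in free energy (low modes after Grimme, 1 atm) above the complex of the two partners at ωB97M-V/def2-TZVP//B3LYP-D3(BJ)/def2-SVP in the gas phase. How far apart do the two zeros lie? Counted from the complex of the two partners the barrier in electronic energy at B3LYP-D3(BJ)/def2-SVP in the gas phase is 4.7 kcal/mol higher than counted from the separated molecules. Keep basis-set superposition in mind: with a double-zeta basis, partners that sit close use each other's basis functions, so the complex and the saddle point both come out a few kcal/mol too low relative to the separated molecules.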